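`CC(=O)/[CH:7]=[N+:9](/C)[O-:8].C[C:1]#[CH:5]>>CC(=O)[C@@H:7]1[N:9](C)[O:8][CH:5]=[C:1]1C`

`C/[N+:9]([O-:8])=[CH:7]/C1CC1.C[C:1]#[CH:5]>>C[N:9]1[O:8][CH:5]=[C:1](C)[C@@H:7]1C1CC1`

The pair shown is made of two reactions of a single class: each time, from left to right as drawn, a 1,3-dipolar cycloaddition of a nitrone to an alkyne.

Both members have the same alkyne on the left-hand side, with a methyl group on C1 and hydrogen on C5. Beside it stands a nitrone, which has a double bond C7-N9, a methyl group on N9, a positive formal charge on N9 and a negative one on O8. The right-hand side of each member is one molecule, with a ring of five atoms and no formal charges. That ring runs through C7, N9, O8, C5 and C1. The bonds that the right-hand side has and the left-hand side has not are C7-C1 and O8-C5. C7-N9 drops to a single bond, and C1-C5, a triple bond on the left, is a double bond on the right. No two atoms bonded on the left are unbonded on the right. One group is changed: the acetyl member has an acetyl group on C7, bound through its carbonyl carbon, and the cyclopropyl member has a cyclopropyl group there. On both sides this group sits directly on C7, an atom whose bonds change. On the right-hand side C7 is a ring atom bonded to N9 and C1, and the group stands outside the ring.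

Either member's reaction energy is a difference between the separate, relaxed molecules of the two sides: right-hand side less left-hand side; lower means further towards the negative; at 1.0 kcal/mol or less apart, two reaction energies are too close to call; the four reaction energies are electronic energies, computed for the gas phase; structures are not part of the comparison: reactants and products are those optimised at B3LYP-D3(BJ)/def2-SVP for both levels.

The acetyl member has a reaction energy of -45.8 kcal/mol at B3LYP-D3(BJ)/def2-SVP, the cyclopropyl member one of -47.1 kcal/mol, so that the cyclopropyl member lies 1.3 kcal/mol lower.

The reaction energies at B3LYP-D3(BJ)/def2-TZVP are -39.0 kcal/mol (the acetyl member) and -38.6 kcal/mol (the cyclopropyl member), 0.4 kcal/mol from each other: no lower member is named.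

Subtracting the acetyl member's reaction energy from the cyclopropyl member's gives the energy of a formal exchange: the cyclopropyl member's reaction forwards, the acetyl member's backwards.

As the level changes, the acetyl member's reaction energy shifts by +6.8 kcal/mol, the cyclopropyl member's by +8.5 kcal/mol; that takes the difference from -1.3 kcal/mol to +0.4 kcal/mol: a change of 1.7 kcal/mol.

From 461 reactions of this class 482 pairs were formed and counted: this change of level shifts a reaction energy by 7.5 kcal/mol and the difference within a pair by 0.6 kcal/mol, median sizes; in eight pairs out of ten the difference changes by at most 1.1 kcal/mol; 315 pairs can be ranked at B3LYP-D3(BJ)/def2-SVP, and at B3LYP-D3(BJ)/def2-TZVP the ranking is unchanged in 285, reversed in none and lost, as too close, in 30; the pairs counted for the class include this pair.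

On a further pair from this class, carry the difference at B3LYP-D3(BJ)/def2-SVP over unchanged; eight times out of ten the difference at B3LYP-D3(BJ)/def2-TZVP lies within 1.1 kcal/mol of that; the lower member stays the lower in 285 of 315 pairs that can be ranked; for a single reaction energy the median shift is 7.5 kcal/mol: at least twice a difference's 0.6 kcal/mol; what is measured is the change of level, not the error of either level.

The rule, applied to this pair, misses by 1.7 kcal/mol, outside the 1.1 kcal/mol allowed; at B3LYP-D3(BJ)/def2-SVP the lower reaction energy belongs to the cyclopropyl member; at B3LYP-D3(BJ)/def2-TZVP the call is too close.

How often such an estimate holds was counted on some computed cases of the class; for further cases it may hold less often.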